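`C=C/[CH:6]=[CH:9]\[CH:7]=[CH:1]/[CH2:2]c1ccc(F)cc1>>C=C[CH2:6]/[CH:9]=[CH:7]\[CH:1]=[CH:2]\c1ccc(F)cc1` and `C=C/[CH:6]=[CH:9]\[CH:7]=[CH:1]/[CH2:2]F>>C=C[CH2:6]/[CH:9]=[CH:7]\[CH:1]=[CH:2]\F`

Each of the two reactions drawn here, read from left to right, is a [1,5]-sigmatropic hydrogen shift.

What stays the same in both: an open chain of seven carbons with three carbon-carbon double bonds. A vinyl group sits on C6, C6-C9 is double, C7-C9 is single, C1-C7 is double, and C1 is bonded to the saturated carbon C2, which carries H2. The shift is also shared by the 4-fluorophenyl member and the fluoro member: H2 moves along the chain from C2 to C6. H2-C6 forms and H2-C2 breaks. C2-C1 rises to a double bond, C1-C7 drops to a single bond, C7-C9 rises to a double bond, and C9-C6 drops to a single bond.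

One group changes, and it stands on C2. In the 4-fluorophenyl member, C2 is bonded to a ring carbon of a phenyl ring with fluorine para to the chain. In the fluoro member, a single fluorine atom is bonded straight to C2. So the group sits directly on a reacting atom, the carbon that gives up H2.

Each product is again a triene. The vinyl group is attached to C6, now a methylene carbon, and C6 links it to a diene running from C9 through to C2. The end carbon of that diene, C2, bears the 4-fluorophenyl group in one product and the fluorine atom in the other.

No structure is optimised anew for the other kind of energy: geometries and harmonic frequencies are those of B3LYP-D3(BJ)/def2-SVP; at 1.0 kcal/mol or less a gap counts as too close to call; the barriers are told at B3LYP-D3(BJ)/def2-SVP, in the gas phase, all of them; either member's barrier starts from the reactant at its lowest located minimum; for the free energies every molecule counts as an ideal gas at 1 atm and 298.15 K.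

In electronic energy one finds a barrier of 35.9 kcal/mol for the 4-fluorophenyl member and of 37.2 kcal/mol for the fluoro member: the two lie 1.3 kcal/mol apart, and the 4-fluorophenyl member has the lower barrier.

The barriers in free energy are 34.6 kcal/mol for the 4-fluorophenyl member and 35.3 kcal/mol for the fluoro member; at 0.7 kcal/mol apart the two are too close to call.

From electronic energy to free energy the 4-fluorophenyl member's barrier moves by -1.3 kcal/mol and the fluoro member's by -1.9 kcal/mol; the gap between the two, counted as the fluoro member's barrier less the 4-fluorophenyl member's, changes from +1.3 kcal/mol to +0.7 kcal/mol, by 0.6 kcal/mol.

Taking the counted pairs of the class together, 146 pairs of 105 reactions, by size, the median move is 1.7 kcal/mol for a barrier and 0.3 kcal/mol for a gap, and eight gaps of ten move by 0.8 kcal/mol or less; counted over the 58 pairs whose gap is called in electronic energy: the same order in free energy in 53, the other order in none, too close to call in 5; this pair is among those counted.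

As for a further pair of this class, the estimate of the gap in free energy is the gap in electronic energy, to within 0.8 kcal/mol in eight cases of ten; the barriers themselves move at least twice as far: 1.7 kcal/mol in the median against 0.3 kcal/mol; none of these numbers says how accurate the harmonic treatment is.

Here the gap moves by 0.6 kcal/mol and so lies within the 0.8 kcal/mol that eight of ten keep; and the order that is called in electronic energy cannot be called in free energy.

How often such an estimate holds was counted on some computed cases of the class; for further cases it may hold less often.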